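`C=C/C=C/[c:5]1o[cH:4][cH:9][cH:8]1.COC(=O)C[CH:1]=[O:3]`

I start with what is drawn. C5 is a ring carbon of the furan, and it carries the dienyl chain. C4 stands on the other side of the ring oxygen and carries a hydrogen. C1 is the aldehyde carbon. Next to it sits a methylene, and that methylene carries the methyl ester group. O3 is the aldehyde oxygen.

The reaction as drawn is `C=C/C=C/[c:5]1o[cH:4][cH:9][cH:8]1.COC(=O)C[CH:1]=[O:3]>>C=C/C=C/[C@@:5]12O[C@@H:4]([CH:9]=[CH:8]1)[O:3][C@H:1]2CC(=O)OC`. The step drawn here, read from left to right, is a hetero-Diels-Alder reaction of a diene with a heterodienophile. Two bonds form: C5-C1 and C4-O3. C8-C9 rises to a double bond. C5-C8 and C9-C4 each drop to a single bond, and C1-O3 drops to a single bond. The transition state is endo, and the reacting atoms form a ring of six atoms.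

What will this cost? The forecaster reasoned that the loss of the furan's ring stabilisation should raise the barrier. The forecaster thought that a strong carbonyl double bond and a weak new single bond at C4 would return less than a carbon-carbon cycloaddition would. It concluded that the two new single bonds should outweigh the net loss of two double bonds and the lost ring stabilisation, so that the reaction should release energy.

Now I need an energy. Unless something else is named, barriers are counted from the separated molecules and given in electronic energy, in the gas phase, at ωB97M-V/def2-TZVP//B3LYP-D3(BJ)/def2-SVP. For this saddle point the calculation gives a 22.4 kcal/mol barrier at ωB97M-V/def2-TZVP//B3LYP-D3(BJ)/def2-SVP in the gas phase, in electronic energy, above the separated molecules. The blind forecast of 27.0 kcal/mol for the barrier in electronic energy above the separated molecules at ωB97M-V/def2-TZVP//B3LYP-D3(BJ)/def2-SVP in the gas phase lies 4.6 kcal/mol over the calculated value.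

Where does the count start? The two partners also form a complex at the reactant end of the path. Counting from there, I get a 29.4 kcal/mol barrier at ωB97M-V/def2-TZVP//B3LYP-D3(BJ)/def2-SVP in the gas phase, in electronic energy, above the complex of the two partners. I read the gap between the two zeros at the geometry's own level. Counted from the complex of the two partners the barrier in electronic energy at B3LYP-D3(BJ)/def2-SVP in the gas phase is 9.5 kcal/mol higher than counted from the separated molecules. One caution: in a basis of this size each partner borrows the other's basis functions once the two are close, which lowers the complex and the transition state by a few kcal/mol against the separated molecules (basis-set superposition).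

Next I keep the structures fixed and change the level. One set of structures, the saddle point and the minima on both sides as optimised at B3LYP-D3(BJ)/def2-SVP, gives a barrier in electronic energy above the separated molecules in the gas phase of 22.7 kcal/mol at B3LYP-D3(BJ)/def2-SVP, 31.8 kcal/mol at B3LYP/6-31G(d), 27.1 kcal/mol at B3LYP-D3(BJ)/def2-TZVP, 24.5 kcal/mol at ωB97X-D/6-311+G(d,p) and 22.4 kcal/mol at ωB97M-V/def2-TZVP. I take the shifts one at a time. With B3LYP-D3(BJ)/def2-SVP as the reference, B3LYP/6-31G(d)//B3LYP-D3(BJ)/def2-SVP gives a barrier, counted from the separated molecules, that is 9.1 kcal/mol higher, in electronic energy in the gas phase. The next one is this: with B3LYP-D3(BJ)/def2-SVP as the reference, B3LYP-D3(BJ)/def2-TZVP//B3LYP-D3(BJ)/def2-SVP gives a barrier, counted from the separated molecules, that is 4.4 kcal/mol higher, in electronic energy in the gas phase. The third comes from the remaining functional: with B3LYP-D3(BJ)/def2-SVP as the reference, ωB97X-D/6-311+G(d,p)//B3LYP-D3(BJ)/def2-SVP gives a barrier, counted from the separated molecules, that is 1.8 kcal/mol higher, in electronic energy in the gas phase.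

The medium is what I vary now, one model at a time. At B3LYP-D3(BJ)/def2-SVP, in electronic energy, a conductor-like polarizable continuum model of toluene in place of the gas phase raises the barrier, counted from the separated molecules, by 1.2 kcal/mol. A second treatment of that solvent comes next: at B3LYP-D3(BJ)/def2-SVP, in electronic energy, the SMD (solvation model based on density) continuum model of toluene in place of the gas phase raises the barrier, counted from the separated molecules, by 2.0 kcal/mol. Then I change the solvent. At B3LYP-D3(BJ)/def2-SVP, in electronic energy, a conductor-like polarizable continuum model of acetonitrile in place of the gas phase raises the barrier, counted from the separated molecules, by 2.1 kcal/mol. Its second model stands beside it: at B3LYP-D3(BJ)/def2-SVP, in electronic energy, the SMD (solvation model based on density) continuum model of acetonitrile in place of the gas phase raises the barrier, counted from the separated molecules, by 2.5 kcal/mol.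

Where does the step lead? The step has a 2.2 kcal/mol reaction energy at ωB97M-V/def2-TZVP//B3LYP-D3(BJ)/def2-SVP in the gas phase, in electronic energy, between the separate, relaxed molecules of the two sides. The blind forecast of -6.0 kcal/mol for the reaction energy in electronic energy between the separate, relaxed molecules of the two sides at ωB97M-V/def2-TZVP//B3LYP-D3(BJ)/def2-SVP in the gas phase lies 8.2 kcal/mol under the calculated value. The path has a 10.0 kcal/mol reaction energy at ωB97M-V/def2-TZVP//B3LYP-D3(BJ)/def2-SVP in the gas phase, in electronic energy, between the minima at the two ends of the path. The geometry's own level has an 18.8 kcal/mol reaction energy at B3LYP-D3(BJ)/def2-SVP in the gas phase, in electronic energy, between the minima at the two ends of the path.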